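Asked for the step `[CH2:8]=[N+:9]=[N-:5].CCC[C:1]#[C:4]C>>CCC[C:1]1=[C:4](C)[N:5]=[N:9][CH2:8]1`: how high is the barrier, how long are the two forming bonds at the transition state, and where does that state stand along the path?

The forecaster saw the structures, the bonds that change, the level, the medium and what was asked. It saw no number of the calculation. The step drawn here, read from left to right, is a 1,3-dipolar cycloaddition of a diazo compound to an alkyne. Partner A is `[CH2:8]=[N+:9]=[N-:5]`, which bears N5, C8 and N9, and partner B is `C[C:4]#[C:1]CCC`, which bears C1 and C4. In the dipole, N9 stands between the methylene carbon C8 and the terminal nitrogen N5. On the triple bond, C1 carries the propyl group and C4 the methyl group. C8-C1 forms and N5-C4 forms, and these two new bonds close a ring of five atoms: C1, C4, N5, N9 and C8. In the same step C1-C4 drops to a double bond and C8-N9 drops to a single bond.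

The forecaster reasoned that neither partner carried a strongly activating group. It expected the two alkyl groups to raise the barrier somewhat compared with a bare alkyne. The forecaster reasoned that the free-energy barrier would combine an intrinsic electronic barrier with an entropic penalty for bringing two molecules into an ordered cyclic arrangement. The forecaster thought that the carbon end of the dipole was the more nucleophilic terminus. It expected C8-C1 to be the shorter of the two forming bonds at the transition state. Both distances should stay long compared with their final values. The forecaster concluded that a strongly exothermic ring formation would have an early transition state.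

Now to the energies. The setting, unless another is named: free energy (harmonic, 1 atm), ωB97M-V/def2-TZVP//B3LYP-D3(BJ)/def2-SVP, the gas phase, with a barrier measured from the separated molecules. The path has a single stage. The calculation gives a 16.2 kcal/mol barrier in electronic energy above the separated molecules at B3LYP-D3(BJ)/def2-SVP in the gas phase. The climb that the question asks about comes to a 33.2 kcal/mol barrier in free energy (harmonic, 1 atm) above the separated molecules at ωB97M-V/def2-TZVP//B3LYP-D3(BJ)/def2-SVP in the gas phase. The blind forecast of 27.0 kcal/mol for the barrier in free energy (harmonic, 1 atm) above the separated molecules at ωB97M-V/def2-TZVP//B3LYP-D3(BJ)/def2-SVP in the gas phase turned out 6.2 kcal/mol too low. For the whole step there is a reaction energy that comes to -38.1 kcal/mol in free energy (harmonic, 1 atm) between the separate, relaxed molecules of the two sides at ωB97M-V/def2-TZVP//B3LYP-D3(BJ)/def2-SVP in the gas phase.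

Reaching the saddle point requires both partners to distort. The electronic distortion energy of partner A at B3LYP-D3(BJ)/def2-SVP in the gas phase, 17.6 kcal/mol, is larger than that of partner B, 10.6 kcal/mol. Against that cost stands an electronic interaction energy of -12.1 kcal/mol between the two distorted partners at the transition state at B3LYP-D3(BJ)/def2-SVP in the gas phase. The frontier orbitals of the separate partners come next. Partner A has the HOMO of partner A at -6.1 eV at B3LYP-D3(BJ)/def2-SVP and the LUMO of partner A at -1.4 eV at B3LYP-D3(BJ)/def2-SVP. Partner B has the HOMO of partner B at -6.7 eV at B3LYP-D3(BJ)/def2-SVP and the LUMO of partner B at 1.2 eV at B3LYP-D3(BJ)/def2-SVP. These levels lead to the two gaps of the pair: the gap from the HOMO of partner A to the LUMO of partner B at B3LYP-D3(BJ)/def2-SVP, 7.3 eV, is larger than the gap from the HOMO of partner B to the LUMO of partner A at B3LYP-D3(BJ)/def2-SVP, 5.4 eV.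

The geometry of the saddle point is the next question. The optimised structure has C8-C1 measuring 2.24 Å at the transition state. The forecast of 2.22 Å for C8-C1 turned out 0.02 Å too short, which counts as a hit. On the nitrogen side of the ring, the computed structure has N5-C4 measuring 2.35 Å. The forecast of 2.42 Å for N5-C4 turned out 0.07 Å too long, which counts as a hit. The finished ring carries C8-C1 measuring 1.49 Å at the product end of the path and N5-C4 measuring 1.43 Å.

How far have the bonds come at the saddle point? By bond order is meant the Wiberg bond order in the IAO basis, by charge the IAO charge, at B3LYP-D3(BJ)/def2-SVP. The bond order of C8-C1 at the transition state, 0.31, is larger than that of N5-C4, 0.24. Inside the partners, the saddle point has a C8-N9 bond order of 1.32 at the transition state, a C1-C4 bond order of 2.50 and an N9-N5 bond order of 2.29. Between the partners, partner A has given up 0.07 e of charge at the transition state, and partner B has taken up 0.07 e of charge at the transition state. C8-C1 has made 30% of its change in bond order at the transition state, and N5-C4 has made 22% of its change in bond order. On average the two forming bonds stand at 26% of their change in bond order. The blind forecast that the transition state would be early holds: the saddle point is early.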